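The forecaster could see the two drawn structures, the bonds that change, and nothing of the geometry or energy at the saddle point. The reactant is `CC(O)C(O)C(N)C(N)=O` and the product is `CC(O)C(N)(O)C(N)C=O`; with labels the step reads `C[CH:2](O)[CH:9](C(N)[C:3](N)=[O:8])[OH:6]>>C[CH:2](O)[C:3](N)(C(N)[CH:9]=[O:6])[OH:8]`. C2 bears a methyl group and a hydroxyl group. It is bonded to C9, the carbon that bears the hydroxyl group O6-H6. C3 is the carbon of the primary amide, with O8 as its oxygen, and one carbon bearing an amino group stands between C9 and C3. In the step C9-C2 breaks and C2-C3 forms. O6-H6 breaks and O8-H6 forms. On the drawn structures C9-O6 rises to a double bond, which leaves an aldehyde, and C3-O8 drops to a single bond.

The forecaster reasoned that C2 would have to travel as a carbanion-like fragment past a carbon that is not its neighbour. It thought that the hydroxyl group on C2 could do nothing to steady a negative charge there. The forecaster judged the amide carbon to be a poor place to attack, since the nitrogen lone pair was thought to be shared into the carbonyl group. It reasoned that this sharing would be given up in the addition. The forecaster concluded that the product should lie above the reactant, and it expected a high barrier. From the same argument a transition state displaced toward the product was expected. The forecaster pictured the new carbon-carbon contact as already fairly short. It also expected the proton to be largely across on O8, since negative charge developing on that oxygen should pull it over.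

Now to the optimised saddle point, where the reacting atoms form a ring of six. For the carbon that moves, the geometry has a C2-C3 distance of 2.27 Å at the transition state, against a C2-C3 distance of 1.56 Å at the product end of the path. On this length, the blind forecast of 2.15 Å for C2-C3 at the transition state came out 0.12 Å too short, which counts as a hit. The bond that C2 leaves shows a C9-C2 distance of 2.36 Å. The proton comes next: the structure has an O8-H6 distance of 1.02 Å and an O6-H6 distance of 1.60 Å. The forecast of 1.15 Å for O8-H6 came out 0.13 Å too long, which counts as a hit.

The climb needs a convention: energies are given in electronic energy at B3LYP-D3(BJ)/def2-SVP in the gas phase, unless something else is named, and a barrier is counted from the minimum at the reactant end of the path. The calculation finds a barrier in electronic energy above the minimum at the reactant end of the path at B3LYP-D3(BJ)/def2-SVP in the gas phase that comes to 72.4 kcal/mol. As to the height, the blind forecast of 52.0 kcal/mol for the barrier in electronic energy above the minimum at the reactant end of the path at B3LYP-D3(BJ)/def2-SVP in the gas phase came out 20.4 kcal/mol too low. Across the whole step it gives a reaction energy in electronic energy between the minima at the two ends of the path at B3LYP-D3(BJ)/def2-SVP in the gas phase that comes to 25.3 kcal/mol.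

What remains is how far each bond has come at the top, and here by bond order is meant the Wiberg bond order in the IAO basis, by charge the IAO charge. For the two bonds to the proton, O6-H6 stands at 87% of its change in bond order at the transition state, and O8-H6 stands at 85% of its change in bond order. For the two bonds to C2, C9-C2 stands at 71% of its change in bond order, while C2-C3 stands at 34% of its change in bond order. On average the four forming and breaking bonds stand at 69% of their change in bond order. Regarding the place of the saddle point on the path, the blind forecast that the transition state would be late holds: the saddle point is late.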